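What can be read from the drawing alone? In `c1ccc([C:1]#[N+:2][CH2-:3])cc1.O=C1OC[CH:4]=[CH:7]1>>O=C1OC[C@@H:4]2[C:1](c3ccccc3)=[N:2][CH2:3][C@H:7]12` the phenyl group sits on C1, one of the carbons that takes a new bond, and C1 is joined through N2 to the methylene end C3. The hydrogen member, `[CH:1]#[N+:2][CH2-:3]`, has a hydrogen in that place, and nothing else differs. Both meet the same unsaturated lactone, `O=C1[CH:7]=[CH:4]CO1`. Two bonds form, C1-C4 and C3-C7, while C1-N2 drops from a triple to a double bond and C4-C7 drops to a single bond. The product `O=C1OC[C@@H]2C(c3ccccc3)=NC[C@H]12` holds a new five-membered ring fused to the lactone.

What would one expect from these structures? The forecaster reasoned that the phenyl ring would conjugate with the dipole and spread the reactive orbital away from the terminal carbons. It reasoned that this should stabilise the starting dipole and weaken the bonding at the C1-C4 end. It also expected the phenyl group to twist as C1 bonds to C4, and that twist would give up part of the conjugation. The forecaster concluded that the hydrogen member would have the lower barrier, and it also guessed how wide the gap would be.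

Unless something else is named, an energy here is an electronic energy at ωB97M-V/def2-TZVP on geometries from B3LYP-D3(BJ)/def2-SVP in the gas phase and a barrier is counted from the separated molecules. On the order of the two members, the blind forecast that the hydrogen member would have the lower barrier does not hold: the barrier in electronic energy above the separated molecules at ωB97M-V/def2-TZVP//B3LYP-D3(BJ)/def2-SVP in the gas phase for the phenyl member, 0.7 kcal/mol, is lower than that for the hydrogen member, 2.7 kcal/mol. The blind forecast of 3.0 kcal/mol for the gap by which the hydrogen member would lie below the other, both barriers taken in electronic energy above the separated molecules at ωB97M-V/def2-TZVP//B3LYP-D3(BJ)/def2-SVP in the gas phase, came out 5.0 kcal/mol too large.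

A sceptic still wants the effect of the change itself, stated from one member to the other. In the calculation, the barrier in electronic energy above the separated molecules at ωB97M-V/def2-TZVP//B3LYP-D3(BJ)/def2-SVP in the gas phase of the phenyl member lies 2.0 kcal/mol below that of the hydrogen member.

What has to be known about each transition state? Before any charge or bond order can be read, their meaning has to be fixed: the charges are IAO charges and the bond orders are of Wiberg's kind, in the IAO basis, at B3LYP-D3(BJ)/def2-SVP. Where on the path does each saddle point sit? The transition state is early in both members.

The group stands on C1. The atom to ask about is C1 itself, at one end of a forming bond. Here the calculation finds that the charge on C1 at the transition state of the hydrogen member, -0.11 e, is more negative than that at the transition state of the phenyl member, 0.03 e.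

What of the two forming bonds, and of the charges on the other reacting carbons? The two members are about the same in the share of its change in bond order that C1-C4 has made, the share of its change in bond order that C3-C7 has made, the charge on C3, the charge on C4 and the charge on C7, all at the transition state.

And where does the step end? For the two products, the reaction energy in electronic energy between the separate, relaxed molecules of the two sides at ωB97M-V/def2-TZVP//B3LYP-D3(BJ)/def2-SVP in the gas phase for the phenyl member, -76.2 kcal/mol, is lower than that for the hydrogen member, -74.0 kcal/mol.

One question is left: what does the same comparison look like at the level of the geometries? The barrier in electronic energy above the separated molecules at B3LYP-D3(BJ)/def2-SVP in the gas phase for the phenyl member, -2.7 kcal/mol, is lower than that for the hydrogen member, -0.1 kcal/mol.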